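`F[C:6]([CH:1]=[CH2:4])=[CH2:8].N#C[C:3]#[CH:5]>>N#C[C:3]1=[CH:5][CH2:4][CH:1]=[C:6](F)[CH2:8]1`

`C[C:6]([CH:1]=[CH2:4])=[CH2:8].N#C[C:3]#[CH:5]>>C[C:6]1=[CH:1][CH2:4][CH:5]=[C:3](C#N)[CH2:8]1`

The two reactions drawn here belong to one class: read from left to right, each is a Diels-Alder reaction with an alkyne as the dienophile.

One swap between the two structures: the fluoro member carries a fluorine on C6 of the diene, the methyl member a methyl group there. Everything else is the same. Each diene is a four-carbon chain, C8, C6, C1, C4, with double bonds C6-C8 and C4-C1. The alkyne partner is the same in both: C3 carries a cyano group, C5 a hydrogen, and C5-C3 is the triple bond. Two bonds form, C4-C5 and C8-C3. No bond breaks outright: C6-C8 drops to a single bond, C4-C1 drops to a single bond, C5-C3 drops to a double bond, and C1-C6 rises to a double bond. C6 is neither end of a new bond, but it is bonded directly to C8, one end of C8-C3. Each product is a six-membered ring of C3, C5, C4, C1, C6 and C8, with methylene carbons at C4 and C8, the cyano group on C3 and the changed group on C6.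

Each structure is the one optimised at B3LYP-D3(BJ)/def2-SVP, whatever the level of its energy; for either member a barrier is the height above the separated molecules; two barriers that lie 1.0 kcal/mol or less apart count as too close to call; every barrier below is an electronic energy in the gas phase.

The fluoro member comes to a barrier of 20.7 kcal/mol at M06-2X/def2-TZVP, the methyl member to one of 19.5 kcal/mol; the gap is 1.2 kcal/mol, and the lower barrier is the methyl member's.

The barriers at ωB97M-V/def2-TZVP are 21.4 kcal/mol for the fluoro member and 20.0 kcal/mol for the methyl member; the gap is 1.4 kcal/mol, and the lower barrier is the methyl member's.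

With the change of level the fluoro member's barrier moves by +0.7 kcal/mol and the methyl member's by +0.5 kcal/mol; with its sign, as the methyl member's barrier less the fluoro member's, the gap reads -1.2 kcal/mol and then -1.4 kcal/mol: a move of 0.2 kcal/mol.

Over 248 counted pairs, made of 278 reactions of this class, the same change of level moves a barrier by 0.4 kcal/mol in the median and a pair's gap by 0.2 kcal/mol, sizes without sign; eight of ten gaps move by 0.4 kcal/mol or less; taken over the 150 pairs whose gap is called at M06-2X/def2-TZVP: the same order at ωB97M-V/def2-TZVP in 142, the other order in none, too close to call in 8; this pair is among those counted.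

When a further pair of the class is taken up, the estimate of the gap at ωB97M-V/def2-TZVP is the gap at M06-2X/def2-TZVP, to within 0.4 kcal/mol in eight cases of ten; the barriers themselves move at least twice as far: 0.4 kcal/mol in the median against 0.2 kcal/mol; none of these numbers says how accurate either level is.

This pair's gap moves by 0.2 kcal/mol, within the allowance of 0.4 kcal/mol; the pair's order holds: the methyl member has the lower barrier at M06-2X/def2-TZVP and at ωB97M-V/def2-TZVP.

How often such an estimate holds was counted on some computed cases of the class; for further cases it may hold less often.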